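`O=c1o[cH:1][c:7](C(F)(F)F)[cH:2][cH:6]1.CC(C)(C)[C:4]#[CH:5]>>CC(C)(C)[C:4]1=[CH:5][C@H:6]2C(=O)O[C@@H:1]1[C:7](C(F)(F)F)=[CH:2]2`

`O=c1o[cH:1][c:7](C(F)(F)F)[cH:2][cH:6]1.c1coc([C:4]#[CH:5])c1>>O=C1O[C@H:1]2[C:7](C(F)(F)F)=[CH:2][C@@H:6]1[CH:5]=[C:4]2c1ccco1`

Each of the two reactions drawn here, read from left to right, is a Diels-Alder reaction of a 2-pyrone with an alkyne.

The single change between the two structures lies in the alkyne: the tert-butyl member carries a tert-butyl group on C4, and the 2-furyl member carries a 2-furyl group there. The pyrone is the same molecule in each reaction, a six-membered unsaturated lactone. Its ring oxygen is bonded to the carbonyl carbon and to C1; the ring continues from C1 through C7 and C2 to C6, which closes back onto the carbonyl carbon. A trifluoromethyl group stands on C7. The alkyne is terminal: C5 bears a hydrogen and C4 bears the varied group. The tert-butyl group is a quaternary carbon with three methyl groups. The 2-furyl group is a five-membered ring with one oxygen, joined to C4 through the ring carbon next to that oxygen. In each member two bonds form, C6-C5 and C1-C4, and no bond breaks as drawn. The varied group sits directly on C4, an atom that gains a bond. C2-C7 rises to a double bond, C6-C2 and C7-C1 each drop to a single bond, and C5-C4, triple in the alkyne, is a double bond in the product. Each product is a bridged bicyclic lactone, with the ester bridge spanning C1 and C6 and the varied group on the double bond C5-C4.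

No structure is optimised anew for either level: the geometries are those of B3LYP-D3(BJ)/def2-SVP; for either member a barrier is the height above the separated molecules; the kind of energy and the medium stay the same throughout: electronic energy, in the gas phase; at 1.0 kcal/mol or less a gap counts as too close to call.

At M06-2X/def2-TZVP the barrier is 23.3 kcal/mol for the tert-butyl member and 21.7 kcal/mol for the 2-furyl member, a gap of 1.6 kcal/mol with the 2-furyl member as the lower.

At ωB97M-V/def2-TZVP one finds a barrier of 22.6 kcal/mol for the tert-butyl member and of 20.9 kcal/mol for the 2-furyl member, a gap of 1.7 kcal/mol with the 2-furyl member as the lower.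

The tert-butyl member's barrier moves by -0.7 kcal/mol from M06-2X/def2-TZVP to ωB97M-V/def2-TZVP, the 2-furyl member's by -0.8 kcal/mol; taken as the 2-furyl member's barrier less the tert-butyl member's, the gap is -1.6 kcal/mol at M06-2X/def2-TZVP and -1.7 kcal/mol at ωB97M-V/def2-TZVP, a move of 0.1 kcal/mol.

Among 533 counted pairs that 315 reactions of the class form, 0.5 kcal/mol is the median size of a barrier's move and 0.3 kcal/mol that of a gap's; eight of ten gaps move by 0.6 kcal/mol or less; the order that is called at M06-2X/def2-TZVP, in 319 pairs, stands at ωB97M-V/def2-TZVP in 273, is turned round in none and is too close to call in 46; this pair is one of those counted.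

With a further pair of the class in view, take the gap at M06-2X/def2-TZVP as the estimate of the gap at ωB97M-V/def2-TZVP, usually to within 0.6 kcal/mol; against a gap's 0.3 kcal/mol, a barrier's own median move is 0.5 kcal/mol: more, but not twice as much; these numbers are on the change of level alone, not on how true either level is.

For this pair the gap's move is 0.1 kcal/mol: within the 0.6 kcal/mol that covers eight cases of ten; the 2-furyl member has the lower barrier at M06-2X/def2-TZVP and at ωB97M-V/def2-TZVP alike: the order holds.

How often such an estimate holds was counted on some computed cases of the class; for further cases it may hold less often.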